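Let us stand at the board and write the step out in full: `C[C:4](=[O:10])[CH:6]=[C:5]=[O:9].C[C:1](c1cccc([N+](=O)[O-])c1)=[O:7]>>C[C:4]1=[CH:6][C:5](=[O:9])[O:7][C@:1](C)(c2cccc([N+](=O)[O-])c2)[O:10]1`. The forecaster thought that the ketene carbon C5 should be strongly electrophilic and that the ketone oxygen O7 should be the nucleophile to attack it.

The step drawn here, read from left to right, is a [4+2] cycloaddition of an alpha-oxoketene with a carbonyl compound to a 1,3-dioxin-4-one.

Partner A is `C[C:4](=[O:10])[CH:6]=[C:5]=[O:9]`, which bears C4, C5, C6, O9 and O10, and partner B is `C[C:1](=[O:7])c1cccc([N+](=O)[O-])c1`, which bears C1 and O7.

We read the drawing slowly. In partner A, C5 carries O9 and is joined to C6, and C6 is joined to C4, which carries O10 and a methyl group. In partner B, C1 carries O7, a methyl group and an aryl ring with a nitro group in the meta position. The drawn product holds a six-membered ring. O10-C1 forms and C5-O7 forms. C4-C6 rises to a double bond. O10-C4, C6-C5 and C1-O7 each drops to a single bond. In the product, C1 carries O7, O10, a methyl group and the aryl ring, and C5 carries O9 and O7.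

We stay with the structures a moment longer and follow the forecaster's reasoning. C5-O7 was expected to form readily and to stand at a partial distance at the saddle point. O10 should be a weakly nucleophilic acyl oxygen. C1 should be a ketone carbon muted by conjugation with the aryl ring. The forecaster argued that the meta nitro group should help C1 to some degree. The forecaster expected O10-C1 to lag behind C5-O7 and to stay long at the saddle point. The forecaster concluded that the transition state should be early because the ring and the ketene geometry should still be short of product character. On the height of the climb, the forecaster judged that this ketone should be a poor partner since it would have to give up its conjugation. It reasoned that counting from the complex should spare the entropic penalty while the enthalpic cost should remain.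

Now we leave the structures and open the calculation, one question at a time. Where do the atoms of O10-C1 stand at the top of the climb? The optimised saddle point has O10-C1 measuring 2.20 Å at the transition state, and the path closes with O10-C1 measuring 1.44 Å at the product end of the path.

The blind forecast of 2.55 Å for O10-C1 at the transition state came out 0.35 Å too long.

We turn to the other new bond, where the same structure has C5-O7 measuring 1.91 Å, and the path closes with C5-O7 measuring 1.39 Å at the product end of the path. As for this distance, the blind forecast of 1.95 Å for C5-O7 at the transition state came out 0.04 Å too long, which counts as a hit.

Distances are one thing, and we want the electrons next. The charges are IAO charges and the bond orders are of Wiberg's kind, in the IAO basis, at B3LYP-D3(BJ)/def2-SVP. The two new bonds carry an O10-C1 bond order of 0.16 at the transition state and a C5-O7 bond order of 0.32. Inside partner A the same structure has a C4-C6 bond order of 1.21, an O10-C4 bond order of 1.62 and a C6-C5 bond order of 1.43. We add a C5-O9 bond order of 2.00 and, in partner B, a C1-O7 bond order of 1.57. How far along the path does that place the two new bonds? O10-C1 has made 18% of its change in bond order, and C5-O7 has made 33% of its change in bond order. On average the two forming bonds stand at 26% of their change in bond order. The blind forecast that the transition state would be early holds: the transition state is early.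

Between the two molecules, charge has moved as well: partner A has taken up 0.12 e of charge at the transition state.

That leaves the energies, and we fix our terms before we write any of them down. The level is ωB97M-V/def2-TZVP//B3LYP-D3(BJ)/def2-SVP in the gas phase and the energies are given in free energy (harmonic, 1 atm), unless something else is named; a barrier is counted from the complex of the two partners. We begin with the frontier orbitals of the two partners, which give the HOMO of partner A at -7.1 eV at B3LYP-D3(BJ)/def2-SVP and the LUMO of partner B at -2.8 eV at B3LYP-D3(BJ)/def2-SVP. The opposite pairing has the HOMO of partner B at -7.4 eV at B3LYP-D3(BJ)/def2-SVP and the LUMO of partner A at -1.7 eV at B3LYP-D3(BJ)/def2-SVP. The gap from the HOMO of partner B to the LUMO of partner A at B3LYP-D3(BJ)/def2-SVP, 5.8 eV, is larger than the gap from the HOMO of partner A to the LUMO of partner B at B3LYP-D3(BJ)/def2-SVP, 4.3 eV.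

For the step from end to end, the calculation has a reaction energy of -10.8 kcal/mol in free energy (harmonic, 1 atm) between the minima at the two ends of the path at ωB97M-V/def2-TZVP//B3LYP-D3(BJ)/def2-SVP in the gas phase.

Our last question is how high the climb stands. The barrier in free energy (harmonic, 1 atm) above the complex of the two partners in the gas phase, always with the saddle point and the minima on both sides as optimised at B3LYP-D3(BJ)/def2-SVP, comes to 10.6 kcal/mol at B3LYP-D3(BJ)/def2-SVP, 11.2 kcal/mol at PBE0-D3(BJ)/def2-TZVP, 14.0 kcal/mol at ωB97X-D/def2-SVP, 16.1 kcal/mol at ωB97X-D/def2-TZVP and 14.6 kcal/mol at ωB97M-V/def2-TZVP.

The blind forecast of 26.0 kcal/mol for the barrier in free energy (harmonic, 1 atm) above the complex of the two partners at ωB97M-V/def2-TZVP//B3LYP-D3(BJ)/def2-SVP in the gas phase came out 11.4 kcal/mol too high.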